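`Cc1ccc([C:2](=[O:9])[CH2:3][SiH:8](C)C)cc1`

Notes to self. A para-methylphenyl ring sits on the carbonyl carbon C2, and the methylene C3 next to it carries a dimethylsilyl group: `Cc1ccc([C:2](=[O:9])[CH2:3][SiH:8](C)C)cc1>>Cc1ccc([C:2]([O:9][SiH:8](C)C)=[CH2:3])cc1`. As drawn, from left to right, this step is a 1,3-shift of a silyl group from carbon to oxygen.

Start with the reactant, an aryl ketone. C2 has three neighbours: a ring carbon, C3, and O9, which it holds by a double bond. O9 is terminal and bonded to C2 alone. C3 has two hydrogens and is bonded to C2 on one side and to Si8 on the other. Si8 has four substituents: C3, one hydrogen and two methyl groups. The reacting atoms make an open chain, Si8, C3, C2, O9, with the silicon at one end and the oxygen at the other. The methyl group on the aromatic ring stands para to C2. This is one neutral molecule with no formal charge and no partner, and the two sides of the arrow are isomers.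

Now the bonds. Si8-O9 forms and Si8-C3 breaks. C3-C2 rises to a double bond, and C2-O9 drops to a single bond. The hydrogen and both methyl groups stay on Si8, and C3 keeps its two hydrogens. The ring stays on C2, and none of its bonds changes.

The product is a silyl enol ether. New in it are the oxygen bridge between C2 and Si8 and the terminal methylene on C2. Si8 still has four substituents, now with O9 in place of C3.

Counted from the reactant at its lowest located minimum: electronic energies, gas phase, geometries from B3LYP-D3(BJ)/def2-SVP throughout. 32.8 kcal/mol at B3LYP-D3(BJ)/def2-SVP, 29.2 kcal/mol at ωB97M-V/def2-TZVP: this step's barrier moves by -3.6 kcal/mol between the two. Of its class 118 steps are computed alike: for them that move has a median of -3.5 kcal/mol, and eight of ten lie between -4.1 kcal/mol and -2.7 kcal/mol: this step lies inside that span. For a next step of this class computed alike: add the class's median to the barrier at B3LYP-D3(BJ)/def2-SVP and allow for 0.8 kcal/mol: in eight of ten or more of these steps the sum lay that near the barrier at ωB97M-V/def2-TZVP. On this step itself 32.8 kcal/mol with the median added gives 29.3 kcal/mol, 0.1 kcal/mol from the 29.2 kcal/mol at ωB97M-V/def2-TZVP: within that allowance; with nothing added the two barriers lie 3.6 kcal/mol apart; this step is itself among the 118 steps counted.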